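The ring in which the bonds change holds five reacting atoms at the saddle point of `CC[N+:9](=[CH2:1])[O-:7].COCC[C:2]#[CH:4]>>CC[N:9]1[CH2:1][CH:4]=[C:2](CCOC)[O:7]1`: C1, N9, O7, C2 and C4. As drawn, from left to right, this step is a 1,3-dipolar cycloaddition of a nitrone to an alkyne.

In `[CH2:1]=[N+:9]([O-:7])CC`, the methylene carbon C1 is double-bonded to N9, which bears the ethyl group and a formal positive charge, and N9 also carries O7, with its formal negative charge. In `[CH:4]#[C:2]CCOC`, the triple bond joins the terminal carbon C4 to C2, and C2 bears the methoxyethyl chain. Read from the drawing, C1 and O7 are the two ends of a three-atom unit, and they meet the two ends of the triple bond. Two bonds form, C1-C4 and O7-C2. The C1-N9 bond drops to a single bond, and C4-C2, a triple bond on the left, stands as a double bond on the right. In `CC[N:9]1[CH2:1][CH:4]=[C:2](CCOC)[O:7]1`, the methoxyethyl chain stands on C2, which is now bonded to O7, the ethyl group remains on N9, and no formal charges are left.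

One level of theory locates these structures. The saddle point and the minima on both sides were optimised at B3LYP-D3(BJ)/def2-SVP, and each other level met below is a single point on those geometries. Three questions are open. How high is the barrier of this step at each level? What reaction energy does each level give? And in which direction, and by how much, does each barrier differ from that of the geometry's own level?

Unless something else is named, barriers are counted from the separated molecules and given in electronic energy, in the gas phase, at B3LYP-D3(BJ)/def2-SVP. The calculation starts from a barrier of 8.9 kcal/mol in electronic energy above the separated molecules at B3LYP-D3(BJ)/def2-SVP in the gas phase. A first single point gives a barrier of 10.6 kcal/mol in electronic energy above the separated molecules at M06-2X/6-31G(d)//B3LYP-D3(BJ)/def2-SVP in the gas phase. The second single point yields a barrier of 11.6 kcal/mol in electronic energy above the separated molecules at PBE0-D3(BJ)/def2-TZVP//B3LYP-D3(BJ)/def2-SVP in the gas phase. The third single point returns a barrier of 14.0 kcal/mol in electronic energy above the separated molecules at ωB97M-V/def2-TZVP//B3LYP-D3(BJ)/def2-SVP in the gas phase.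

Now the other end of the step, where both new bonds stand in the product. The optimised structures lead to a reaction energy that comes to -50.8 kcal/mol in electronic energy between the separate, relaxed molecules of the two sides at B3LYP-D3(BJ)/def2-SVP in the gas phase. The first single point gives a reaction energy that comes to -57.3 kcal/mol in electronic energy between the separate, relaxed molecules of the two sides at M06-2X/6-31G(d)//B3LYP-D3(BJ)/def2-SVP in the gas phase. The second single point yields a reaction energy that comes to -51.9 kcal/mol in electronic energy between the separate, relaxed molecules of the two sides at PBE0-D3(BJ)/def2-TZVP//B3LYP-D3(BJ)/def2-SVP in the gas phase. The third single point returns a reaction energy that comes to -50.9 kcal/mol in electronic energy between the separate, relaxed molecules of the two sides at ωB97M-V/def2-TZVP//B3LYP-D3(BJ)/def2-SVP in the gas phase.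

The remaining question sets each barrier against the one at the geometry's own level, with the levels taken in the same order. For the first single point, going from B3LYP-D3(BJ)/def2-SVP to M06-2X/6-31G(d)//B3LYP-D3(BJ)/def2-SVP, in electronic energy in the gas phase, raises the barrier, counted from the separated molecules, by 1.7 kcal/mol. For the second single point, going from B3LYP-D3(BJ)/def2-SVP to PBE0-D3(BJ)/def2-TZVP//B3LYP-D3(BJ)/def2-SVP, in electronic energy in the gas phase, raises the barrier, counted from the separated molecules, by 2.7 kcal/mol. For the third single point, going from B3LYP-D3(BJ)/def2-SVP to ωB97M-V/def2-TZVP//B3LYP-D3(BJ)/def2-SVP, in electronic energy in the gas phase, raises the barrier, counted from the separated molecules, by 5.1 kcal/mol.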